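`C[C@@H:3]1[CH:2]=[CH:7][CH2:9][O:8][S@:5]1=O`

C3-S5 and C9-O8 are the two bonds to be broken in `C[C@@H:3]1[CH:2]=[CH:7][CH2:9][O:8][S@:5]1=O>>C/[CH:3]=[CH:2]/[CH:7]=[CH2:9].O=[S:5]=[O:8]`. The step drawn here, read from left to right, is a retro-hetero-Diels-Alder loss of sulfur dioxide from a sultine to a diene. The reactant is a six-membered ring of C3, C2, C7, C9, O8 and S5, with a double bond between C2 and C7. C3 is a stereocentre carrying a methyl group and one hydrogen. C9 is a methylene carbon bound to O8. S5 is a stereocentre too, and it carries a doubly bonded oxygen outside the ring. The product side has two separate molecules. One is an open-chain diene of five carbons, in which C3-C2 rises to a double bond, C7-C9 rises to a double bond and C2-C7 drops to a single bond; the C3-C2 double bond is drawn trans, with the methyl group at its C3 end. The other is sulfur dioxide, in which O8-S5 rises to a double bond, giving S5 two doubly bonded oxygens. By reaction energy is meant the difference between the separate, relaxed molecules of the two sides; the geometries come from B3LYP-D3(BJ)/def2-SVP and stay the same at both levels; the energies are electronic, in the gas phase. From M06-2X/def2-TZVP to ωB97M-V/def2-TZVP this step's reaction energy goes from 10.3 kcal/mol to 7.9 kcal/mol, a shift of -2.4 kcal/mol. In this class, with 326 steps counted, the median shift is -2.0 kcal/mol and eight of ten fall between -2.5 kcal/mol and -1.1 kcal/mol; among those counted, this step lies inside that span. Given a further step of the class, the estimate of the reaction energy at ωB97M-V/def2-TZVP is the value at M06-2X/def2-TZVP less 2.0 kcal/mol, give or take 0.9 kcal/mol, as far as that span reaches from the median; that margin is on the change of level alone. For this step the rule yields 10.3 kcal/mol less 2.0 kcal/mol, that is 8.3 kcal/mol; at ωB97M-V/def2-TZVP the calculation gives 7.9 kcal/mol; the difference, 0.4 kcal/mol, is inside the margin.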